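Start with what you can read off the drawing: `COC(=O)[C:8](C)=[N+:7]=[N-:3].C[C:6]#[C:4]C1OCCO1>>COC(=O)[C@@:8]1(C)[N:7]=[N:3][C:4](C2OCCO2)=[C:6]1C`. C8, the diazo carbon, carries a methyl group and a methoxycarbonyl group. Across from it stands the alkyne: C6 bears a methyl group, and C4 bears a five-membered ring with two oxygens. Two bonds form, C8-C6 and N3-C4, and a new five-membered ring closes.

What do you change? Replace the methoxycarbonyl group with an acetyl group, and you have `CC(=O)[C:8](C)=[N+:7]=[N-:3]`. The alkyne stays as it was. The change sits directly on C8, one of the atoms that gets a new bond.

What should that do to the barrier? The forecaster reasoned that the filled orbital of the alkyne would interact mainly with the empty orbital of the diazo compound, and that a stronger acceptor on C8 should give a lower barrier. The forecaster judged the acetyl group to be the stronger acceptor because the methoxy oxygen of the ester should donate its lone pair into its own carbonyl. The forecaster expected the stronger acceptor to lose part of its stabilising hold on the diazo reactant at the transition state, and it expected this to trim the advantage without cancelling it. The forecaster expected the acetyl member to have the lower barrier by a gap it put into a figure.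

Unless the sentence names something else, read every energy as electronic energy at ωB97M-V/def2-TZVP on geometries from B3LYP-D3(BJ)/def2-SVP in the gas phase and every barrier as measured from the complex of the two partners. The blind forecast that the acetyl member would have the lower barrier holds: the barrier in electronic energy above the complex of the two partners at ωB97M-V/def2-TZVP//B3LYP-D3(BJ)/def2-SVP in the gas phase for the methoxycarbonyl member, 25.4 kcal/mol, is higher than that for the acetyl member, 23.7 kcal/mol. On the size of the gap, the blind forecast of 1.5 kcal/mol for the gap by which the acetyl member would lie below the other, both barriers taken in electronic energy above the complex of the two partners at ωB97M-V/def2-TZVP//B3LYP-D3(BJ)/def2-SVP in the gas phase, came out 0.2 kcal/mol too small, which counts as a hit. Side by side, the barrier in electronic energy above the complex of the two partners at ωB97M-V/def2-TZVP//B3LYP-D3(BJ)/def2-SVP in the gas phase of the acetyl member lies 1.7 kcal/mol below that of the methoxycarbonyl member.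

Now open the two transition states, and note that bond orders are Wiberg bond orders in the IAO basis and charges are IAO charges, at B3LYP-D3(BJ)/def2-SVP. In each one the reacting atoms form a ring of five atoms, and the carbonyl group on C8 is s-trans. Which bonds do you ask about? Take C8-C6, the one that closes on the carbon you changed, then N3-C4 at the other end of the ring. The two members are about the same in the C8-C6 distance, the N3-C4 distance, the charge on C8, the charge on N3, the charge on C6 and the charge on C4, all at the transition state.

Where on the path do these saddle points sit? The transition state is early in both members. And how evenly do the new bonds come in for the acetyl member? At the transition state of the acetyl member, N3-C4 and C8-C6 are about equally far along.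

Where does the step end? The reaction energy in electronic energy between the minima at the two ends of the path at ωB97M-V/def2-TZVP//B3LYP-D3(BJ)/def2-SVP in the gas phase for the acetyl member, -44.1 kcal/mol, is lower than that for the methoxycarbonyl member, -42.8 kcal/mol.

What do the two barriers look like with the method used for the geometries? The methoxycarbonyl member has a barrier for the methoxycarbonyl member of 24.8 kcal/mol in electronic energy above the complex of the two partners at B3LYP-D3(BJ)/def2-SVP in the gas phase, and the acetyl member has a barrier for the acetyl member of 22.8 kcal/mol in electronic energy above the complex of the two partners at B3LYP-D3(BJ)/def2-SVP in the gas phase.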